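`C[C:3](C[CH:9]=[C:7](N)N)=[O:11]>>C[C:3]12C[CH:9]1[C:7](N)(N)[O:11]2` is the first reaction, `CC(C[CH2:10][NH2:5])[CH:4]=[O:2]>>[H]/[N:5]=[CH:10]/CC(C)[CH2:4][OH:2]` the second reaction. Between the closure of a keto diaminoalkene to a bicyclic ether and the shift of two hydrogens from an aminomethylene end to an aldehyde group, which barrier stands higher in electronic energy, which in free energy, and what happens to the gap between them on the way?

The first reaction starts from an open chain of five carbons, `C[C:3](C[CH:9]=[C:7](N)N)=[O:11]`. At one end stands a methyl group, bonded to the carbonyl carbon C3, which holds the oxygen O11 by a double bond: a methyl ketone. On the other side of C3 comes a methylene group, and this methylene links C3 to C9. C9 bears one hydrogen and is joined by a double bond to C7, the end of the chain, on which two primary amino groups stand. The molecule holds two double bonds, one between carbon and oxygen and one between two carbons, kept apart by one saturated carbon. In the product `C[C:3]12C[CH:9]1[C:7](N)(N)[O:11]2` both double bonds are gone. C3-C9 forms and C7-O11 forms; C7-C9 drops to a single bond, and C3-O11 drops to a single bond. The atoms C3, C9, C7 and O11 now make up a four-membered ring with one oxygen in it. The methylene group, bonded to C3 and to C9 throughout, spans the new bond and closes a three-membered carbon ring. The product is bicyclic, and its two rings share one edge. C7 has become a saturated carbon that carries two amino groups and the ether oxygen. Every hydrogen stays on the atom that held it: three on the methyl group, two on the methylene group, one on C9 and four on the two amino groups, ten bonds to hydrogen on either side of the arrow. At the saddle point the reacting atoms form a ring of four.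

The second reaction starts from `CC(C[CH2:10][NH2:5])[CH:4]=[O:2]`, an amino aldehyde. The aldehyde carbon C4, doubly bonded to O2, is attached to a methine carbon that also bears a methyl group. From this branch point a methylene group runs on to C10, another methylene carbon, one of whose hydrogens is H10. C10 carries the primary amino group, whose nitrogen is N5 and one of whose two hydrogens is H5. The drawing shows three hydrogens on the methyl group, one on the methine carbon, one on C4, two on each methylene carbon and two on N5, eleven bonds to hydrogen. In the product `[H]/[N:5]=[CH:10]/CC(C)[CH2:4][OH:2]` two of these hydrogens have changed places. C10-H10 breaks and C4-H10 forms; N5-H5 breaks and O2-H5 forms. C10-N5 rises to a double bond, and C4-O2 drops to a single bond. The amine end has become an imine with one hydrogen left on N5, and the aldehyde end has become a primary alcohol. The carbon skeleton is the same on both sides, and the product is an open chain like the reactant. At the saddle point the reacting atoms C4, O2, H5, N5, C10 and H10 form a ring of six.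

The drawings show several things in common. Each molecule holds a carbonyl group and amine nitrogen in one chain, each reaction turns the carbonyl double bond into a single bond, and each brings two ends of one chain into contact. The drawings also show where the two part. One carbonyl group is a ketone, the other an aldehyde. In the first reaction the nitrogens keep all their bonds and the new bonds join carbon to carbon and carbon to oxygen, with two rings at the end. In the second reaction the nitrogen takes part itself, both new bonds are bonds to hydrogen, and one double bond is traded for another. Read off the lists of changing bonds, in the second reaction a hydrogen is among the atoms whose bonds form or break, in the first reaction none is; both start from one molecule and end as one.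

All barriers here stand at ωB97M-V/def2-TZVP on geometries from B3LYP-D3(BJ)/def2-SVP in the gas phase; each barrier is counted from the minimum at the reactant end of the path. A frequency calculation at B3LYP-D3(BJ)/def2-SVP gives the zero-point and thermal terms; the temperature is 298.15 K. The barrier of the first reaction, kind by kind, in kcal/mol: 47.0 (electronic energy), 45.7 (with zero-point energy), 45.1 (enthalpy), 46.9 (free energy, harmonic, 1 atm), 46.6 (free energy, low modes after Grimme, 1 M). The barrier of the second reaction, kind by kind, in kcal/mol: 43.9 (electronic energy), 41.0 (with zero-point energy), 39.9 (enthalpy), 42.4 (free energy, harmonic, 1 atm), 42.2 (free energy, low modes after Grimme, 1 M). Moving the standard state from 1 atm to 1 M leaves both free-energy barriers as they are: in each reaction one species goes in and one saddle point comes out. Apart from the standard state, the last step moves the first reaction's barrier by about -0.3 and the second's by about -0.1 kcal/mol: the low modes' treatment after Grimme.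

For the ring closure of the keto diaminoalkene and the double hydrogen shift of the amino aldehyde, in electronic energy the first reaction's barrier is the higher by 3.1 kcal/mol, in free energy (low modes after Grimme, 1 M) by 4.4 kcal/mol: the gap has grown by 1.3 kcal/mol. Computed for the cyclisation and for the hydrogen shift alike, zero-point energy shifts the second reaction's barrier by -2.9 and the first reaction's by -1.3 kcal/mol; 1.6 kcal/mol lies between the two steps, and the lower one is the second reaction's. The bonds C10-H10 and N5-H5 break in the hydrogen shift, and the first reaction has ten modes above 2,500 cm-1 in the reactant and ten at the saddle point; the second has eleven and nine; in both the first count equals the number of bonds to hydrogen atoms. Divided between the hydrogens and the frameworks that carry them, of the two zero-point steps the modes above 2,500 cm-1 give +0.2 in the first reaction and -8.9 kcal/mol in the second, 9.1 kcal/mol apart, the lower in the second reaction; all other modes together give -1.5 in the first and +6.0 kcal/mol in the second. Seen beside other pairs of one hydrogen shift and one rearrangement of heavy atoms, as in 79 of 100 pairs of this kind, the reaction with a hydrogen among the atoms whose bonds form or break has the lower zero-point step. The modes above 2,500 cm-1 are the stretches of the bonds to hydrogen; in the second reaction the two bonds to hydrogen that break have no such stretch at the saddle point, and these stretches' zero-point energy comes off the barrier. For the cyclisation of the keto diaminoalkene, among the 2,894 reactions from one molecule with no hydrogen among the atoms whose bonds form or break, whose changing bonds close a ring of four, the zero-point step has a median of -1.9 and its first and last tenth at -3.3 and -0.8 kcal/mol: the first reaction's, -1.3 kcal/mol, lies between these two tenths. Turning to the hydrogen shift of the amino aldehyde, -2.9 kcal/mol is the second reaction's zero-point step; the 1,084 reactions from one molecule with a hydrogen among the atoms whose bonds form or break, whose changing bonds close a ring of six, have a median of -3.9, with the first tenth at -5.4 and the last at -2.1 kcal/mol: it lies between the two tenths.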